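`C[C:2](=[O:7])[SiH2:6]c1ccc(Cl)cc1`

In one reaction carried out on eight members that differ at a single position, how high is the barrier, and which other quantity changes from member to member along with it?

The position that varies is the group on Si6, and the groups tried there are 4-chlorophenyl, 4-bromophenyl, 4-methoxyphenyl, 4-nitrophenyl, 4-fluorophenyl, 4-methylphenyl, 4-cyanophenyl and methyl. The 4-chlorophenyl member serves as the drawn example: `C[C:2](=[O:7])[SiH2:6]c1ccc(Cl)cc1>>C[C:2][O:7][SiH2:6]c1ccc(Cl)cc1`. Read from left to right, the reaction moves Si6 from carbon to oxygen. Si6 starts on C2, and C2 carries a double bond to O7. The Si6-O7 bond forms, the Si6-C2 bond breaks, and C2-O7 drops to a single bond. In the drawn product, C2 keeps its methyl group and O7, and O7 links C2 to Si6. Every member goes through these changes at the same three atoms.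

The varied group is bonded directly to Si6, the atom that moves. Seven members carry a benzene ring there, joined to Si6 through a ring carbon, with a substituent on the ring carbon opposite. Three of these bear a halogen: 4-chlorophenyl, 4-bromophenyl and 4-fluorophenyl. The other four bear a methoxy group (`COc1ccc([SiH2:6][C:2](C)=[O:7])cc1`), a methyl group (`C[C:2](=[O:7])[SiH2:6]c1ccc(C)cc1`), a nitro group (`C[C:2](=[O:7])[SiH2:6]c1ccc([N+](=O)[O-])cc1`) or a cyano group (`C[C:2](=[O:7])[SiH2:6]c1ccc(C#N)cc1`). The methyl member, `C[SiH2:6][C:2](C)=[O:7]`, has a methyl carbon on Si6 and carries no ring.

The first part of the answer is the height of the climb to the transition state. As a convention, barriers are counted from the minimum at the reactant end of the path; unless something else is named they are given in electronic energy, in the gas phase, at ωB97M-V/def2-TZVP//B3LYP-D3(BJ)/def2-SVP. In rising order of the barrier in electronic energy above the minimum at the reactant end of the path at ωB97M-V/def2-TZVP//B3LYP-D3(BJ)/def2-SVP in the gas phase: the 4-cyanophenyl member, 26.4 kcal/mol, and the 4-bromophenyl member, 26.8 kcal/mol, and the 4-fluorophenyl member, 26.8 kcal/mol, and the 4-nitrophenyl member, 26.9 kcal/mol, and the 4-chlorophenyl member, 27.1 kcal/mol, and the 4-methoxyphenyl member, 27.4 kcal/mol, and the 4-methylphenyl member, 27.4 kcal/mol, about the same; the methyl member, 29.5 kcal/mol. That order spans a range of 3.1 kcal/mol between the lowest and the highest value of the barrier in electronic energy above the minimum at the reactant end of the path at ωB97M-V/def2-TZVP//B3LYP-D3(BJ)/def2-SVP in the gas phase in the series.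

The second part takes one quantity at a time. Does the reaction energy change along with the barrier? In rising order of the reaction energy in electronic energy between the minima at the two ends of the path at ωB97M-V/def2-TZVP//B3LYP-D3(BJ)/def2-SVP in the gas phase: the 4-fluorophenyl member, 25.5 kcal/mol, and the 4-cyanophenyl member, 25.6 kcal/mol, and the 4-bromophenyl member, 25.7 kcal/mol, and the 4-methoxyphenyl member, 25.7 kcal/mol, and the 4-chlorophenyl member, 25.9 kcal/mol, and the 4-methylphenyl member, 26.0 kcal/mol, and the 4-nitrophenyl member, 26.2 kcal/mol, and the methyl member, 26.3 kcal/mol, about the same.

Next comes the transition state itself. Bond orders give a measure of progress there: the bond orders are of Wiberg's kind, in the IAO basis, at B3LYP-D3(BJ)/def2-SVP. How far have Si6-O7 and Si6-C2 come with a nitro group on the ring? Si6-O7 has covered 73% of the way to its product bond order at the transition state of the 4-nitrophenyl member, and Si6-C2 has covered 61% of the way to its product bond order. The optimised structure has Si6-O7 at 1.80 Å and Si6-C2 at 2.12 Å, and the transition state of the 4-nitrophenyl member is late.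

How do the same two bonds stand with a cyano group on the ring? Si6-O7 has covered 72% of the way to its product bond order at the transition state of the 4-cyanophenyl member, and Si6-C2 has covered 59% of the way to its product bond order.

A methoxy group at that ring position is the next case. Si6-O7 has covered 68% of the way to its product bond order at the transition state of the 4-methoxyphenyl member, and Si6-C2 has covered 54% of the way to its product bond order. Its optimised geometry has Si6-O7 at 1.82 Å and Si6-C2 at 2.09 Å, and the transition state of the 4-methoxyphenyl member is late.

The three halogen members come as a group, with Si6-O7 at 1.81 Å and Si6-C2 at 2.10 Å at the transition state of the 4-chlorophenyl member, Si6-O7 at 1.81 Å and Si6-C2 at 2.10 Å at the transition state of the 4-bromophenyl member and Si6-O7 at 1.81 Å and Si6-C2 at 2.09 Å at the transition state of the 4-fluorophenyl member.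

There remains the methyl member. Si6-O7 has covered 63% of the way to its product bond order at the transition state of the methyl member, and Si6-C2 has covered 50% of the way to its product bond order. The saddle point here shows Si6-O7 at 1.84 Å and Si6-C2 at 2.06 Å. The transition state of the methyl member is central.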